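Notes to self on one step, drawn with its atom labels: `CC(=O)[C:6]#[N+:5][N-:7]C.Fc1ccc([C:1]#[CH:2])cc1>>CC(=O)[c:6]1[n:5][n:7](C)[cH:2][c:1]1-c1ccc(F)cc1`.

On first seeing these structures the forecaster thought of a strongly exothermic closure of a five-membered ring.

What the drawing itself shows goes down here for later. On the left stands a chain of three atoms: C6 is triple-bonded to N5, and N5 is bonded to N7. C6 carries the acetyl group and N7 carries the methyl group. N5 bears the formal positive charge and N7 the formal negative one. The other molecule has a triple bond from C1 to C2, with the fluorophenyl ring on C1 and a hydrogen on C2. On the right a five-membered ring runs through C6, N5, N7, C2 and C1. The acetyl group stays on C6, the methyl group on N7 and the fluorophenyl ring on C1. Two bonds form, C6-C1 and N7-C2.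

As drawn, from left to right, this step is a 1,3-dipolar cycloaddition of a nitrile imine to an alkyne. Partner A is `C[N-:7][N+:5]#[C:6]C(C)=O`, which bears N5, C6 and N7, and partner B is `[CH:2]#[C:1]c1ccc(F)cc1`, which bears C1 and C2.

The forecaster reasoned that the acetyl group on C6 would lower the empty orbital of partner A. That should make C6 the more electrophilic end of the dipole. It expected the aryl group on C1 to polarise the alkyne and to make C1 the better acceptor of the two alkyne carbons (probably a mistake, as in an arylacetylene that is usually the terminal carbon, here C2). From this the forecaster concluded that the carbon-carbon contact should be noticeably shorter than the nitrogen-carbon contact at the transition state. The forecaster judged that partner A would be a reactive dipole and that the acetyl group would activate it further. It argued that partner B would be a moderately electron-rich alkyne, so the barrier should be low. The forecaster concluded that long forming bonds and a large energy release should mean an early transition state.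

Now the calculation, starting from the geometry, one contact at a time. Take the carbon-carbon contact between the two molecules. The optimised structure has C6-C1 measuring 2.32 Å at the transition state, and the forecast of 2.20 Å for C6-C1 is 0.12 Å shorter than the calculated value and counts as a hit. The nitrogen end gets its own line. Here the structure has N7-C2 measuring 2.37 Å. The forecast of 2.45 Å for N7-C2 is 0.08 Å longer than the calculated value and counts as a hit. For scale, the path ends with C6-C1 measuring 1.44 Å at the product end of the path and N7-C2 measuring 1.36 Å.

Back at the saddle point, the motion across the pass comes with a single imaginary frequency of 357i cm-1. Of the stretching of the two forming bonds in the imaginary mode, C6-C1 makes up 68%, and of the stretching of the two forming bonds in the imaginary mode, N7-C2 makes up 32%.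

Electron distribution next, with one definition to keep straight: by bond order is meant the Wiberg bond order in the IAO basis, by charge the IAO charge, at B3LYP-D3(BJ)/def2-SVP. Each atom goes beside its own reactant value. On C6 the calculation has a charge of -0.07 e on C6 at the reactant end of the path and then a charge of -0.02 e on C6 at the transition state. On N7 the pair is a charge of -0.24 e on N7 at the reactant end of the path and a charge of -0.18 e on N7 at the transition state. The alkyne carbons come with a charge of -0.03 e on C1 at the reactant end of the path and a charge of -0.05 e on C1 at the transition state, then a charge of -0.23 e on C2 at the reactant end of the path and a charge of -0.20 e on C2 at the transition state. Turning to the frontier orbitals of the two partners, the gap from the HOMO of partner B to the LUMO of partner A at B3LYP-D3(BJ)/def2-SVP, 5.0 eV, is smaller than the gap from the HOMO of partner A to the LUMO of partner B at B3LYP-D3(BJ)/def2-SVP, 5.4 eV.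

Now the bond orders. Among the bonds already in place, the saddle point has a bond order of 1.51 for N5-N7 at the transition state, a bond order of 1.99 for C6-N5 and a bond order of 2.58 for C1-C2. For the new bonds, the bond order of C6-C1 at the transition state, 0.22, and that of N7-C2, 0.20, are about the same. As a share of the whole change, C6-C1 has covered 17% of the way to its product bond order at the transition state, and N7-C2 has covered 16% of the way to its product bond order. On average the two forming bonds stand at 17% of their change in bond order. At the transition state, C6-C1 and N7-C2 are about equally far along.

What does the saddle point look like as a whole? Along the path the bonds change in one stage. The blind forecast that the transition state would be early holds: the saddle point is early.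

Energies close these notes. Barriers are counted from the separated molecules; unless something else is named they are given in electronic energy, in the gas phase, at ωB97M-V/def2-TZVP//B3LYP-D3(BJ)/def2-SVP. From the two molecules to the finished ring the calculation gives a reaction energy of -113.2 kcal/mol in electronic energy between the separate, relaxed molecules of the two sides at ωB97M-V/def2-TZVP//B3LYP-D3(BJ)/def2-SVP in the gas phase. The hill in between is a barrier in electronic energy above the separated molecules at ωB97M-V/def2-TZVP//B3LYP-D3(BJ)/def2-SVP in the gas phase that comes to 9.1 kcal/mol. The blind forecast of 11.0 kcal/mol for the barrier in electronic energy above the separated molecules at ωB97M-V/def2-TZVP//B3LYP-D3(BJ)/def2-SVP in the gas phase lies 1.9 kcal/mol over the calculated value and counts as a hit.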